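Student: Which bonds change when this sulfine meets this alkyne, and what does the calculation give for the barrier of the step?

Tutor: Start with the drawing, `C/[C:7](C1OCCO1)=[S+:2]\[O-:9].FC(F)(F)[C:1]#[CH:3]>>C[C@@:7]1(C2OCCO2)[S:2][O:9][C:1](C(F)(F)F)=[CH:3]1`, and look at what sits at the reacting atoms. In the sulfine, C7 carries a methyl group and a dioxolanyl group, a ring of two oxygens and three carbons joined to C7 through the carbon between its two oxygens. C7 is doubly bonded to S2, which bears a formal positive charge, and S2 is singly bonded to O9, which bears a formal negative charge. In the alkyne, C1 carries the trifluoromethyl group and C3 carries a hydrogen, and a triple bond joins the two. The step drawn here, read from left to right, is a 1,3-dipolar cycloaddition of a sulfine (a thiocarbonyl oxide) to an alkyne. This sulfine has two forms, and this step starts from the one with the larger group on carbon across from the oxygen; its barrier and reaction energy count from that form alone.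

Two new bonds are drawn. C7-C3 forms at one end of the sulfine, and O9-C1 forms at the other. At the saddle point the reacting atoms form a ring of five atoms. C7-S2 drops to a single bond, and C3-C1 is drawn as a double bond in the product. The oxygen ends up on the carbon bearing the trifluoromethyl group, and C7 on the carbon bearing the hydrogen. The product shows no formal charge on S2 or O9. C7 now carries four different groups and is drawn with one configuration.

All barriers rest on electronic energies from B3LYP-D3(BJ)/def2-SVP; the geometries are those optimised in the gas phase, and a solvent model enters by single-point energies on them; barriers are heights above the separated molecules. From the gas phase to a conductor-like polarizable continuum model of acetonitrile this step's barrier goes from 10.7 kcal/mol to 12.7 kcal/mol, and the shift is +2.0 kcal/mol. With 695 steps of this class counted, eight of ten shifts lie from +1.5 kcal/mol to +4.2 kcal/mol, around a median of +3.1 kcal/mol; this step, itself counted, lies within that span. For a further step that belongs to this class, the class's rule gives that step's barrier in the conductor-like model of acetonitrile as the one in the gas phase plus 3.1 kcal/mol, the margin being 1.6 kcal/mol, the farthest that the span runs from its median; the margin takes up the spread of the shift: how near a continuum model comes to a real solvent is another matter; the margin of this class is larger than half of its median shift (1.6 kcal/mol against 3.1 kcal/mol): in eight of ten counted steps the barrier shifts the same way, by +1.5 kcal/mol at one end and +4.2 kcal/mol at the other. With this step's own numbers the rule reads 10.7 kcal/mol plus 3.1 kcal/mol, or 13.8 kcal/mol; computed in the conductor-like model of acetonitrile, the barrier is 12.7 kcal/mol; the two lie 1.1 kcal/mol apart, inside the margin; had nothing been added, 2.0 kcal/mol would lie between the two. Oxidised sulfur needs a larger basis than def2-SVP. B3LYP-D3(BJ)/def2-SVP puts this step's gas-phase barrier too low: on the same geometries ωB97M-V/def2-TZVP gives 20.6 kcal/mol.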